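What does "the barrier" of this step stand for, and what number does it take in each kind of energy and with each method on the same structures?

In `C/[CH:5]=[CH:7]/[CH:6]=[CH2:3].O=C(C1CC1)[CH:9]=[CH2:8]>>C[C@@H:5]1[CH:7]=[CH:6][CH2:3][C@H:9](C(=O)C2CC2)[CH2:8]1`, C5 bears a methyl group and C3 is a methylene end, while C9 bears a carbonyl group carrying a cyclopropyl ring and C8 is a methylene end. As drawn, from left to right, this step is a Diels-Alder reaction. Two bonds form, C3-C9 and C5-C8, and a ring of six carbon atoms closes. C6-C7 rises to a double bond, while C3-C6, C7-C5 and C9-C8 drop to single bonds. At the transition state the reacting atoms form a ring of six atoms, and its shape is endo.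

The forecaster reasoned that a mildly electron-rich diene and a weakly activated dienophile should need a barrier in the usual range for open-chain partners. The forecaster reasoned that turning two pi bonds into two sigma bonds should be strongly exothermic, and it thought the lost conjugation between the carbonyl and the vinyl group should temper that slightly.

For everything that comes next, the level is ωB97M-V/def2-TZVP//B3LYP-D3(BJ)/def2-SVP in the gas phase, the energies are given in electronic energy and a barrier is counted from the separated molecules, unless something else is named. The saddle point lies at a 15.4 kcal/mol barrier at ωB97M-V/def2-TZVP//B3LYP-D3(BJ)/def2-SVP in the gas phase, in electronic energy, above the separated molecules. The blind forecast of 19.5 kcal/mol for the barrier in electronic energy above the separated molecules at ωB97M-V/def2-TZVP//B3LYP-D3(BJ)/def2-SVP in the gas phase lies 4.1 kcal/mol over the calculated value.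

This bare electronic energy is the starting point, and the other kinds of energy are built on it. The first step away from it brings a 17.5 kcal/mol barrier at ωB97M-V/def2-TZVP//B3LYP-D3(BJ)/def2-SVP in the gas phase, in electronic energy with zero-point energy, above the separated molecules. The enthalpy of activation is the difference in enthalpy between the saddle point and the separated molecules, so it carries the thermal corrections on top of the zero-point energy. The calculation places that quantity at a 16.5 kcal/mol barrier at ωB97M-V/def2-TZVP//B3LYP-D3(BJ)/def2-SVP in the gas phase, in enthalpy, above the separated molecules. Next comes a 31.1 kcal/mol barrier at ωB97M-V/def2-TZVP//B3LYP-D3(BJ)/def2-SVP in the gas phase, in free energy (harmonic, 1 atm), above the separated molecules. The treatment of the low modes is the following choice, and it brings a 31.6 kcal/mol barrier at ωB97M-V/def2-TZVP//B3LYP-D3(BJ)/def2-SVP in the gas phase, in free energy (low modes after Grimme, 1 atm), above the separated molecules. The standard state is the last choice, with a 29.2 kcal/mol barrier at ωB97M-V/def2-TZVP//B3LYP-D3(BJ)/def2-SVP in the gas phase, in free energy (harmonic, 1 M), above the separated molecules and a 29.7 kcal/mol barrier at ωB97M-V/def2-TZVP//B3LYP-D3(BJ)/def2-SVP in the gas phase, in free energy (low modes after Grimme, 1 M), above the separated molecules.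

The second question holds the structures fixed and varies the method. Keeping the structures of the saddle point and of the minima on both sides as B3LYP-D3(BJ)/def2-SVP gave them, the barrier in electronic energy above the separated molecules in the gas phase is 9.2 kcal/mol at B3LYP-D3(BJ)/def2-SVP, 12.7 kcal/mol at M06-2X/6-311+G(d,p), 11.4 kcal/mol at M06-2X/6-31G(d) and 15.4 kcal/mol at ωB97M-V/def2-TZVP. The two remaining methods can then be read against the method of the geometry. Set against B3LYP-D3(BJ)/def2-SVP, M06-2X/6-31G(d)//B3LYP-D3(BJ)/def2-SVP raises the barrier, counted from the separated molecules, by 2.2 kcal/mol; both barriers are in electronic energy in the gas phase. Set against B3LYP-D3(BJ)/def2-SVP, M06-2X/6-311+G(d,p)//B3LYP-D3(BJ)/def2-SVP raises the barrier, counted from the separated molecules, by 3.5 kcal/mol; both barriers are in electronic energy in the gas phase.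

What remains is where the step leads. The path ends with a reaction energy of -38.8 kcal/mol at ωB97M-V/def2-TZVP//B3LYP-D3(BJ)/def2-SVP in the gas phase, in electronic energy, between the minima at the two ends of the path. The same path also has a reaction energy of -35.3 kcal/mol at B3LYP-D3(BJ)/def2-SVP in the gas phase, in electronic energy, between the minima at the two ends of the path. The molecules themselves give a reaction energy of -45.6 kcal/mol at ωB97M-V/def2-TZVP//B3LYP-D3(BJ)/def2-SVP in the gas phase, in electronic energy, between the separate, relaxed molecules of the two sides. The blind forecast of -40.0 kcal/mol for the reaction energy in electronic energy between the separate, relaxed molecules of the two sides at ωB97M-V/def2-TZVP//B3LYP-D3(BJ)/def2-SVP in the gas phase lies 5.6 kcal/mol over the calculated value.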